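`Clc1ccccc1[C:5]#[N+:4][O-:8].FC(F)(F)[C:9]#[CH:3]>>FC(F)(F)[c:9]1[c:5](-c2ccccc2Cl)[n:4][o:8][cH:3]1`

`Clc1ccccc1[C:5]#[N+:4][O-:8].CO[C:9]#[CH:3]>>CO[c:9]1[c:5](-c2ccccc2Cl)[n:4][o:8][cH:3]1`

As drawn, from left to right, either reaction is a 1,3-dipolar cycloaddition of a nitrile oxide to an alkyne.

One change separates the two drawings: the group on C9. The trifluoromethyl member carries a trifluoromethyl group there, bonded through its carbon, and the methoxy member carries a methoxy group, bonded through its oxygen. The nitrile oxide is one and the same molecule in both reactions: C5 is triple-bonded to N4 and N4 is bonded to O8, with a formal plus charge on N4 and a formal minus charge on O8. An aryl ring hangs on C5, and that ring holds a chlorine on the carbon ortho to the one attached to C5. The other partner is in each case a terminal alkyne, with C9 triple-bonded to C3 and a hydrogen on C3.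

Two bonds form in both reactions. C5-C9 forms, joining the nitrile oxide carbon to the substituted alkyne carbon, and O8-C3 forms, joining the oxygen to the alkyne carbon that holds the hydrogen. No bond breaks as drawn. C5-N4, triple in the nitrile oxide, and C9-C3, triple in the alkyne, are ring bonds in the product. The changed group sits directly on a reacting atom, C9, one end of the new C5-C9 bond. Each product is an isoxazole, a ring of five atoms running C9, C5, N4, O8, C3, and every substituent stays on the atom that held it in the drawing.

A barrier means, for both members, the height above the separated molecules; electronic energy and the gas phase apply to every barrier here; at 1.0 kcal/mol or less a gap counts as too close to call; the energies at both levels rest on the geometries optimised at B3LYP-D3(BJ)/def2-SVP.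

The barriers at B3LYP-D3(BJ)/def2-SVP are 6.7 kcal/mol for the trifluoromethyl member and 11.8 kcal/mol for the methoxy member, a gap of 5.1 kcal/mol with the trifluoromethyl member as the lower.

The trifluoromethyl member comes to a barrier of 10.5 kcal/mol at ωB97M-V/def2-TZVP, the methoxy member to one of 16.2 kcal/mol; the gap is 5.7 kcal/mol, and the lower barrier is the trifluoromethyl member's.

The trifluoromethyl member's barrier moves by +3.8 kcal/mol from B3LYP-D3(BJ)/def2-SVP to ωB97M-V/def2-TZVP, the methoxy member's by +4.4 kcal/mol; the gap between the two, counted as the methoxy member's barrier less the trifluoromethyl member's, changes from +5.1 kcal/mol to +5.7 kcal/mol, by 0.6 kcal/mol.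

For the 182 pairs counted in this class, which 139 reactions make up, a gap moves by 0.3 kcal/mol in the median where a barrier moves by 4.2 kcal/mol (sizes alone), and by 0.8 kcal/mol or less in eight pairs of ten; 99 of the pairs have a gap that is called at B3LYP-D3(BJ)/def2-SVP: at ωB97M-V/def2-TZVP the order is kept in 88 of these, turned round in none and too close to call in 11; this pair is among those counted.

Where a further pair of the class comes in, carry the gap over from B3LYP-D3(BJ)/def2-SVP to ωB97M-V/def2-TZVP unchanged and allow 0.8 kcal/mol, which covers eight cases of ten; a barrier by itself moves by 4.2 kcal/mol in the median, at least twice as far as a gap (0.3 kcal/mol); none of these numbers says how accurate either level is.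

This pair's gap moves by 0.6 kcal/mol, within the allowance of 0.8 kcal/mol; and the order stands: the lower barrier is the trifluoromethyl member's at B3LYP-D3(BJ)/def2-SVP and at ωB97M-V/def2-TZVP.

How often such an estimate holds was counted on some computed cases of the class; for further cases it may hold less often.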